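`CS(=O)(=O)[C:8]([CH:7]=[CH2:3])=[CH2:9].Clc1ccccc1[CH:2]=[O:5]`

A methylsulfonyl group sits on C8, the inner diene carbon, which carries the methylene end C9 and is bonded to C7. The other neighbour of C7 is the methylene end C3. In the aldehyde, C2 is double-bonded to O5 and carries a benzene ring with chlorine at the ortho position. The reaction as drawn is `CS(=O)(=O)[C:8]([CH:7]=[CH2:3])=[CH2:9].Clc1ccccc1[CH:2]=[O:5]>>CS(=O)(=O)[C:8]1=[CH:7][CH2:3][O:5][C@@H:2](c2ccccc2Cl)[CH2:9]1`. The step drawn here, read from left to right, is a hetero-Diels-Alder reaction of a diene with a heterodienophile. C9-C2 forms and C3-O5 forms, which closes a six-membered ring containing O5. C2-O5, C9-C8 and C7-C3 each drop to a single bond, and C8-C7 rises to a double bond. The sulfonyl group stays on C8, and the chloroaryl group stays on C2, next to O5.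

The forecaster reasoned that the sulfonyl group would pull electrons from the diene. It reasoned that the aldehyde carbonyl would be electron poor as well. The two partners should then be poorly matched. With no Lewis acid on the carbonyl, the barrier should exceed that of an ordinary all-carbon cycloaddition of a matched pair. The forecaster reasoned that exchanging a carbon-carbon pi bond and a carbon-oxygen pi bond for two single bonds should release energy. It expected less release than in the all-carbon case because the carbonyl pi bond would be strong. It thought that conjugation of the diene with the sulfonyl group would be partly given up.

Energies are given in electronic energy at ωB97M-V/def2-TZVP//B3LYP-D3(BJ)/def2-SVP in the gas phase and a barrier is counted from the separated molecules, unless something else is named. The calculation finds a 23.9 kcal/mol barrier in electronic energy above the separated molecules at ωB97M-V/def2-TZVP//B3LYP-D3(BJ)/def2-SVP in the gas phase. The blind forecast of 27.0 kcal/mol for the barrier in electronic energy above the separated molecules at ωB97M-V/def2-TZVP//B3LYP-D3(BJ)/def2-SVP in the gas phase was 3.1 kcal/mol too high.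

The same saddle point can be quoted in other kinds of energy. Next in the sequence comes a 25.4 kcal/mol barrier in electronic energy with zero-point energy above the separated molecules at ωB97M-V/def2-TZVP//B3LYP-D3(BJ)/def2-SVP in the gas phase. Thermal corrections yield a 24.7 kcal/mol barrier in enthalpy above the separated molecules at ωB97M-V/def2-TZVP//B3LYP-D3(BJ)/def2-SVP in the gas phase. The free energy of activation is the free-energy difference between the saddle point and the separated molecules at a given temperature and standard state, the quantity that enters the rate. Passing to that kind of energy gives a 38.5 kcal/mol barrier in free energy (harmonic, 1 atm) above the separated molecules at ωB97M-V/def2-TZVP//B3LYP-D3(BJ)/def2-SVP in the gas phase. A different treatment of the low modes gives a 40.1 kcal/mol barrier in free energy (low modes after Grimme, 1 atm) above the separated molecules at ωB97M-V/def2-TZVP//B3LYP-D3(BJ)/def2-SVP in the gas phase. Changing the standard state then gives a 36.7 kcal/mol barrier in free energy (harmonic, 1 M) above the separated molecules at ωB97M-V/def2-TZVP//B3LYP-D3(BJ)/def2-SVP in the gas phase, and the corresponding figure with the treated low modes is a 38.2 kcal/mol barrier in free energy (low modes after Grimme, 1 M) above the separated molecules at ωB97M-V/def2-TZVP//B3LYP-D3(BJ)/def2-SVP in the gas phase.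

The step closes with a reaction energy of -23.9 kcal/mol in electronic energy between the minima at the two ends of the path at ωB97M-V/def2-TZVP//B3LYP-D3(BJ)/def2-SVP in the gas phase. The same minima carry a reaction energy of -18.8 kcal/mol in electronic energy between the minima at the two ends of the path at B3LYP-D3(BJ)/def2-SVP in the gas phase. The calculation also reports a reaction energy of -30.3 kcal/mol in electronic energy between the separate, relaxed molecules of the two sides at ωB97M-V/def2-TZVP//B3LYP-D3(BJ)/def2-SVP in the gas phase. The blind forecast of -16.0 kcal/mol for the reaction energy in electronic energy between the separate, relaxed molecules of the two sides at ωB97M-V/def2-TZVP//B3LYP-D3(BJ)/def2-SVP in the gas phase was 14.3 kcal/mol too high.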